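The 2-furyl member is drawn as `F[B-:1](F)([CH2:8][CH:2]=[CH2:4])[N+:9](Cc1ccco1)=[CH2:6]>>F[B:1](F)[N:9](Cc1ccco1)[CH2:6][CH2:4][CH:2]=[CH2:8]`, and the 4-cyanophenyl member as `N#Cc1ccc(C[N+:9]([B-:1](F)(F)[CH2:8][CH:2]=[CH2:4])=[CH2:6])cc1>>N#Cc1ccc(C[N:9]([B:1](F)F)[CH2:6][CH2:4][CH:2]=[CH2:8])cc1`. As drawn, from left to right, either reaction is a transfer of the allyl group from boron to the imine carbon within the adduct of an allylborane with an imine, over a ring of six, giving an aminoborane.

Both members share one reacting core. B1 carries two fluorine atoms, an allyl chain attached through C8, and N9, and it bears the formal negative charge. N9 bears the formal positive charge and is joined by a double bond to the methylene carbon C6. The allyl chain runs from C8 through C2 to the terminal carbon C4, with its double bond between C2 and C4. B1, C8, C2, C4, C6 and N9 are the six atoms of the ring. In both members the new bond C4-C6 forms and C8-B1 breaks. In the same step C2-C8 rises to a double bond, while C4-C2 and N9-C6 each drop to a single bond.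

The one group that is changed stands on the third substituent of N9, a methylene carbon outside the reacting atoms. In the 2-furyl member this carbon bears a five-membered ring with one oxygen atom, joined at the ring carbon next to that oxygen. In the 4-cyanophenyl member it bears a benzene ring with a cyano group on the ring carbon opposite the point of attachment. The changed group therefore sits one atom away from N9. In each product, N9 is bonded to B1, which keeps its two fluorine atoms, to the methylene carbon bearing the changed group, and to C6, which leads through C4 to a terminal double bond between C2 and C8.

No lower barrier is named where the two lie within 1.0 kcal/mol; the zero of both barriers is the reactant at its lowest located minimum; both levels use one set of geometries, optimised at B3LYP-D3(BJ)/def2-SVP; the numbers compared are electronic energies in the gas phase. At B3LYP-D3(BJ)/def2-SVP the barrier is 10.2 kcal/mol for the 2-furyl member and 10.9 kcal/mol for the 4-cyanophenyl member; at 0.7 kcal/mol apart the two are too close to call. For the 2-furyl member the barrier at ωB97M-V/def2-TZVP is 14.4 kcal/mol, for the 4-cyanophenyl member it is 15.8 kcal/mol; the gap is 1.4 kcal/mol, and the lower barrier is the 2-furyl member's. The 2-furyl member's barrier moves by +4.2 kcal/mol from B3LYP-D3(BJ)/def2-SVP to ωB97M-V/def2-TZVP, the 4-cyanophenyl member's by +4.9 kcal/mol; taken as the 4-cyanophenyl member's barrier less the 2-furyl member's, the gap is +0.7 kcal/mol at B3LYP-D3(BJ)/def2-SVP and +1.4 kcal/mol at ωB97M-V/def2-TZVP, a move of 0.7 kcal/mol. Among 101 counted pairs that 97 reactions of the class form, by size, the median move is 4.1 kcal/mol for a barrier and 0.4 kcal/mol for a gap, and eight gaps of ten move by 0.7 kcal/mol or less; among the 71 pairs with a called gap at B3LYP-D3(BJ)/def2-SVP the order is the same at ωB97M-V/def2-TZVP for 70, the other way round for none and too close to call for 1; this pair is among those counted. As for a further pair of this class, the gap at B3LYP-D3(BJ)/def2-SVP stands for the gap at ωB97M-V/def2-TZVP, give or take 0.7 kcal/mol in eight cases of ten; against a gap's 0.4 kcal/mol, a barrier's own median move is 4.1 kcal/mol: twice as much or more; what is counted is what the change of level does to a pair's gap, not the error of either level. This pair's own move of the gap, 0.7 kcal/mol, lies within the 0.7 kcal/mol that covers eight cases of ten; and an order that cannot be called at B3LYP-D3(BJ)/def2-SVP is called at ωB97M-V/def2-TZVP: the lower barrier is the 2-furyl member's.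

How often such an estimate holds was counted on some computed cases of the class; for further cases it may hold less often.

Each member's transition state is a boat; the chair paths are not compared here.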